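The reaction `O[O-:4].C[CH:3](C)[F:6]>>C[CH:3](C)[O:4]O.[F-:6]` brings together two small molecules. In `O[O-:4]` the oxygen O4 carries the formal negative charge, and its only neighbour is a second oxygen that bears a hydrogen. In `C[CH:3](C)[F:6]` the carbon C3 holds two methyl groups, one hydrogen and the fluorine F6. The products are `C[CH:3](C)[O:4]O`, in which O4 is bonded to C3, and the free anion `[F-:6]`. Reading the two sides against each other, O4-C3 forms and C3-F6 breaks. The negative charge, drawn on O4 at the start, is drawn on F6 at the end. All other bonds are drawn alike on both sides, and the two methyl groups and the hydrogen stay on C3 throughout.

The drawing leaves several things open. Do the two bonds change in a single sweep, or does one of them move while the other waits? Where on the path does the energy reach its top, and how far apart do the atoms stand there? How high is that top?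

These questions need a yardstick for bonding and a convention for energy. For the bonding, by bond order is meant the Wiberg bond order in the IAO basis. For the energy, energies are given in electronic energy at B3LYP-D3(BJ)/ma-def2-SVP (with p functions on hydrogen) in a conductor-like polarizable continuum model of acetonitrile, unless something else is named, and a barrier is counted from the complex of the two partners; the geometries were optimised in that medium too.

The walk begins at the reactant end, where the things to look at are the distance from O4 to C3 and the state of the bond from C3 to its fluorine. In the calculation, at 3% of the stretch of the path in which the bonds change the electronic energy at B3LYP-D3(BJ)/ma-def2-SVP (with p functions on hydrogen) in a conductor-like polarizable continuum model of acetonitrile is 9.3 kcal/mol above the complex of the two partners, with O4-C3 at 2.54 Å (bond order 0.04), C3-F6 at 1.49 Å (0.74).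

From here the same two distances and the same two bond orders are the quantities to watch, up to the place where the energy passes through its maximum. Where is that place? The computed path shows that the transition state comes at 39% of the stretch of the path in which the bonds change. The carbon C3 there has both O4 and F6 as partial partners, and the question is what each of them holds. At the saddle point itself, at 39% of the stretch of the path in which the bonds change the electronic energy at B3LYP-D3(BJ)/ma-def2-SVP (with p functions on hydrogen) in a conductor-like polarizable continuum model of acetonitrile is 19.6 kcal/mol above the complex of the two partners, with O4-C3 at 2.18 Å (bond order 0.29), C3-F6 at 1.88 Å (0.39).

Which of the two bonds has the greater share of its change completed at this geometry? According to the bond orders, C3-F6 is further along than O4-C3 at the transition state. Is that an order for the whole path? A marker for each bond is the place where its own change is at the midpoint. For the bond to fluorine, C3-F6 reaches half of its change at 37% of the stretch of the path in which the bonds change. For the bond to oxygen, O4-C3 reaches half of its change at 54% of that stretch. As for the sequence, along the path O4-C3 lags behind C3-F6. On the number of phases in this sequence, along the path the bonds change in one stage.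

There remains the height of the top. The level of the geometries gives a 19.6 kcal/mol barrier in electronic energy above the complex of the two partners at B3LYP-D3(BJ)/ma-def2-SVP (with p functions on hydrogen) in a conductor-like polarizable continuum model of acetonitrile. A single-point energy on the same geometries yields a 21.6 kcal/mol barrier in electronic energy above the complex of the two partners at ωB97M-V/def2-TZVP//B3LYP-D3(BJ)/ma-def2-SVP (with p functions on hydrogen) in a conductor-like polarizable continuum model of acetonitrile.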